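`CN(C)C(=O)[CH:1]=[N+:5]=[N-:4].COC(OC)[C:9]#[CH:7]`

What barrier and reaction energy does this step have at each level applied to one set of its structures, and how far does each barrier lie from the barrier at the level of the geometry? The diazo carbon C1 carries a dimethylamide group and one hydrogen; it is bonded to N5, which is bonded to the terminal N4. The alkyne carbon C9 bears a carbon with two methoxy groups, and the alkyne carbon C7 bears a hydrogen. The reaction as drawn is `CN(C)C(=O)[CH:1]=[N+:5]=[N-:4].COC(OC)[C:9]#[CH:7]>>COC(OC)[C:9]1=[CH:7][N:4]=[N:5][C@@H:1]1C(=O)N(C)C`. As drawn, from left to right, this step is a 1,3-dipolar cycloaddition of a diazo compound to an alkyne. Two bonds form, C1-C9 and N4-C7, and a five-membered ring closes in the product. C1-N5 drops to a single bond, and C9-C7 is drawn as a double bond in the product. At the saddle point the reacting atoms form a ring of five atoms.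

This saddle point and the minima on both sides were optimised at B3LYP-D3(BJ)/def2-SVP, and every other level named here is a single point on those structures. How high is the barrier, and what is the reaction energy? The level is B3LYP-D3(BJ)/def2-SVP in the gas phase, the energies are given in electronic energy and a barrier is counted from the separated molecules, unless something else is named. The step has a barrier of 9.7 kcal/mol in electronic energy above the separated molecules at B3LYP-D3(BJ)/def2-SVP in the gas phase. For its two sides the calculation finds a reaction energy of -53.7 kcal/mol in electronic energy between the separate, relaxed molecules of the two sides at B3LYP-D3(BJ)/def2-SVP in the gas phase.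

What does the step give with a different basis set? The next two levels differ from the geometry's own level in the basis set alone. One of them yields a barrier of 8.2 kcal/mol in electronic energy above the separated molecules at B3LYP-D3(BJ)/6-31G(d)//B3LYP-D3(BJ)/def2-SVP in the gas phase, and with it a reaction energy of -56.5 kcal/mol in electronic energy between the separate, relaxed molecules of the two sides at B3LYP-D3(BJ)/6-31G(d)//B3LYP-D3(BJ)/def2-SVP in the gas phase. From B3LYP-D3(BJ)/def2-SVP to B3LYP-D3(BJ)/6-31G(d)//B3LYP-D3(BJ)/def2-SVP the barrier, counted from the separated molecules, falls by 1.5 kcal/mol; both barriers are in electronic energy in the gas phase. The second of them brings a barrier of 14.7 kcal/mol in electronic energy above the separated molecules at B3LYP-D3(BJ)/def2-TZVP//B3LYP-D3(BJ)/def2-SVP in the gas phase, and with it a reaction energy of -46.4 kcal/mol in electronic energy between the separate, relaxed molecules of the two sides at B3LYP-D3(BJ)/def2-TZVP//B3LYP-D3(BJ)/def2-SVP in the gas phase. From B3LYP-D3(BJ)/def2-SVP to B3LYP-D3(BJ)/def2-TZVP//B3LYP-D3(BJ)/def2-SVP the barrier, counted from the separated molecules, rises by 5.0 kcal/mol; both barriers are in electronic energy in the gas phase.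

What do other functionals give on the same structures? Two levels remain. The first of them has a barrier of 14.9 kcal/mol in electronic energy above the separated molecules at M06-2X/6-311+G(d,p)//B3LYP-D3(BJ)/def2-SVP in the gas phase, and with it a reaction energy of -51.1 kcal/mol in electronic energy between the separate, relaxed molecules of the two sides at M06-2X/6-311+G(d,p)//B3LYP-D3(BJ)/def2-SVP in the gas phase. From B3LYP-D3(BJ)/def2-SVP to M06-2X/6-311+G(d,p)//B3LYP-D3(BJ)/def2-SVP the barrier, counted from the separated molecules, rises by 5.2 kcal/mol; both barriers are in electronic energy in the gas phase. The remaining level has a barrier of 13.6 kcal/mol in electronic energy above the separated molecules at ωB97X-D/def2-SVP//B3LYP-D3(BJ)/def2-SVP in the gas phase, and with it a reaction energy of -59.1 kcal/mol in electronic energy between the separate, relaxed molecules of the two sides at ωB97X-D/def2-SVP//B3LYP-D3(BJ)/def2-SVP in the gas phase. From B3LYP-D3(BJ)/def2-SVP to ωB97X-D/def2-SVP//B3LYP-D3(BJ)/def2-SVP the barrier, counted from the separated molecules, rises by 3.9 kcal/mol; both barriers are in electronic energy in the gas phase.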